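Read the groups at the reacting atoms straight off the drawing: `CC(=O)[N-:9][N+:2](C)=[CH2:4].Clc1ccc([C:3]#[CH:1])cc1>>CC(=O)[N:9]1[N:2](C)[CH2:4][CH:1]=[C:3]1c1ccc(Cl)cc1`. As drawn, from left to right, this step is a 1,3-dipolar cycloaddition of an azomethine imine to an alkyne.

You have two molecules on the left. What does the first one carry? N9 bears the acetyl group and a negative formal charge. Next to it stands N2, with a methyl group, a positive formal charge and a double bond to C4, a methylene end. And the second molecule? It is a terminal alkyne: C1 carries one hydrogen, and C3 carries a phenyl ring with chlorine in the para position.

On the right you have one neutral molecule, a five-membered ring with two adjacent nitrogens. Which bonds are new? Two bonds form. C4-C1 joins the methylene end to the alkyne carbon with the hydrogen, and N9-C3 joins the nitrogen with the acetyl group to the alkyne carbon with the aryl ring. Which way round does the alkyne sit in the ring, then? The acetyl-bearing nitrogen and the aryl-bearing carbon are neighbours, and the methyl-bearing nitrogen is bonded to the methylene carbon. Which bonds are gone? As drawn, no atom leaves its partner, and nothing breaks. Two bonds change their drawn order instead: C4-N2 drops to a single bond, and C1-C3, triple on the left, stands as a double bond in the ring. Neither nitrogen carries a formal charge on the right.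

The comparison is of electronic energies in the gas phase; each reaction energy is taken between the separate, relaxed molecules of the two sides; the two levels differ in how the energy is computed, not in the structures: the geometries are those of B3LYP-D3(BJ)/def2-SVP. For this step the calculation gives a reaction energy of -62.7 kcal/mol at B3LYP-D3(BJ)/def2-SVP and of -62.1 kcal/mol at ωB97M-V/def2-TZVP; that is a shift of +0.6 kcal/mol. Within the class, over 448 counted steps, the shift has its median at +1.9 kcal/mol; +0.8 kcal/mol to +3.0 kcal/mol holds eight of ten; among those counted, this step lies under that span. On a further step of the class, add 1.9 kcal/mol to its reaction energy at B3LYP-D3(BJ)/def2-SVP to estimate the one at ωB97M-V/def2-TZVP, give or take 1.1 kcal/mol, that span's farthest reach from its median; what the margin covers is the shift's spread among the counted steps, not the error of either level; a margin of more than half the median (1.1 kcal/mol on 1.9 kcal/mol) leaves the sign of the shift settled in eight cases of ten and its size open between +0.8 kcal/mol and +3.0 kcal/mol: what carries over is which way, not how far. This step by the rule: -62.7 kcal/mol plus 1.9 kcal/mol comes to -60.8 kcal/mol; the value computed at ωB97M-V/def2-TZVP is -62.1 kcal/mol, a gap of 1.3 kcal/mol, outside the margin; taken over unchanged, the value at B3LYP-D3(BJ)/def2-SVP would lie 0.6 kcal/mol from the one at ωB97M-V/def2-TZVP: closer than the rule's estimate.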